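Both reactions join the same three-nitrogen partner, `C/[N:7]=[N+:9](\C)[N-:4]C`, to an internal alkyne, and the alkynes `C[C:8]#[C:2]Br` and `C[C:8]#[C:2]C(F)F` differ in one group. In the drawn partner, N9 carries a formal positive charge and N4 a formal negative one, while N7 is the other terminal nitrogen. Each alkyne has a methyl group on C8. The variation lies on C2, which bears a bromine atom in the bromo member and a difluoromethyl group in the other. C2 takes the new bond to N4, and C8 takes the new bond to N7. The varied group therefore stands directly on an atom that acquires a bond. The drawn product is a five-membered ring of N7, N9, N4, C2 and C8, with C8-C2 appearing as a double bond and N7-N9 dropping to a single bond.

The forecaster reasoned that a dipole of three nitrogens would be electron-rich, with the barrier set mainly by how well the alkyne could accept electron density. It expected a bromine atom to give weak activation, with lone-pair back-donation offsetting its pull through the sigma bonds. The forecaster also expected those lone pairs to add some repulsion toward the incoming N4. A difluoromethyl group would have no such back-donation and should lower the empty orbital of the triple bond more effectively. The forecaster judged that the size of this group should not overturn that advantage. It expected the difluoromethyl member to have the lower barrier, and it guessed a figure for the gap.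

Energies are given in electronic energy at ωB97M-V/def2-TZVP//B3LYP-D3(BJ)/def2-SVP in the gas phase, unless something else is named, and a barrier is counted from the complex of the two partners. On the direction of the effect, the blind forecast that the difluoromethyl member would have the lower barrier holds: the barrier in electronic energy above the complex of the two partners at ωB97M-V/def2-TZVP//B3LYP-D3(BJ)/def2-SVP in the gas phase for the bromo member, 19.5 kcal/mol, is higher than that for the difluoromethyl member, 18.4 kcal/mol. The blind forecast of 1.5 kcal/mol for the gap by which the difluoromethyl member would lie below the other, both barriers taken in electronic energy above the complex of the two partners at ωB97M-V/def2-TZVP//B3LYP-D3(BJ)/def2-SVP in the gas phase, came out 0.4 kcal/mol too large, which counts as a hit. Stated from one member to the other, the barrier in electronic energy above the complex of the two partners at ωB97M-V/def2-TZVP//B3LYP-D3(BJ)/def2-SVP in the gas phase of the difluoromethyl member lies 1.1 kcal/mol below that of the bromo member.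

What do the two transition states look like? The bond to examine is N4-C2, at the carbon bearing the varied group, and then N7-C8 at the methyl end. By bond order is meant the Wiberg bond order in the IAO basis, at B3LYP-D3(BJ)/def2-SVP. The transition state is early in both members. At the transition state of the bromo member, N4-C2 and N7-C8 are about equally far along. Turning to the difluoromethyl group on C2, N7-C8 and N4-C2 are about equally far along at the transition state of the difluoromethyl member. Across the pair, the two members are about the same in the mean share of their change in bond order that the two forming bonds have made, the share of its change in bond order that N7-C8 has made, the share of its change in bond order that N4-C2 has made and the synchronicity, all at the transition state.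

At the end of the path stands the closed ring, and the reaction energy in electronic energy between the minima at the two ends of the path at ωB97M-V/def2-TZVP//B3LYP-D3(BJ)/def2-SVP in the gas phase for the bromo member, -51.0 kcal/mol, is lower than that for the difluoromethyl member, -47.9 kcal/mol. A second set of barriers completes the case, and for the first member the calculation gives a 16.8 kcal/mol barrier in electronic energy above the complex of the two partners at B3LYP-D3(BJ)/def2-SVP in the gas phase for the bromo member. The other member comes to a 17.3 kcal/mol barrier in electronic energy above the complex of the two partners at B3LYP-D3(BJ)/def2-SVP in the gas phase for the difluoromethyl member.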